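Note to self, the reaction as drawn: `C/[N:6]=[N+:2](\C)[N-:9]C(=O)C(F)(F)F.C[C:3]#[C:4]c1ncco1>>C[N:6]1[N:2](C)[N:9](C(=O)C(F)(F)F)[C:3](C)=[C:4]1c1ncco1`. Two bonds have to be made, N6-C4 and N9-C3, and none is lost outright. N6-N2 drops to a single bond. C3-C4 starts as a triple bond and ends as a double bond in the drawn product. N2-N9 is drawn single on both sides, so the drawing alone says nothing about it.

Now the partners, one at a time. `C/[N:6]=[N+:2](\C)[N-:9]C(=O)C(F)(F)F` is an open chain of three nitrogens, running N6, N2, N9. N6 carries a methyl group and is double-bonded to N2. N2 carries the other methyl group and the formal plus charge. N9 carries the formal minus charge and the trifluoroacetyl group, attached through its carbonyl carbon. So the two ends of the chain are N6 and N9, and those are the atoms that take on new partners.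

The other partner, `C[C:3]#[C:4]c1ncco1`, is an internal alkyne. C3 carries a methyl group. C4 carries an oxazole ring, joined through the ring carbon that lies between the ring nitrogen and the ring oxygen. That ring has five atoms as drawn, and it keeps all of its bonds in the product.

The pairing is fixed by the drawing: N6 goes onto C4 and N9 goes onto C3. The methyl-bearing end of the chain meets the oxazole-bearing carbon, and the acylated end meets the methyl-bearing carbon. The product, `C[C:3]1=[C:4](c2ncco2)[N:6](C)[N:2](C)[N:9]1C(=O)C(F)(F)F`, is a closed ring of five atoms: N6, N2 and N9 in a row, then C3 and C4, with C3-C4 as the ring's double bond. The formal charges are gone from the drawing, and N2 and N9 are neutral as drawn. At the saddle point the reacting atoms form a ring of five atoms, and they are the five just named.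

How high is the barrier for this one step?

No structure was relaxed in a solvent: each number there rests on single points at the gas-phase geometries and is set against the gas phase; energies are electronic, at B3LYP-D3(BJ)/def2-SVP, the barrier counted from the complex of the two partners; 0.5 kcal/mol or less counts as about the same. For this step the calculation finds a barrier of 19.4 kcal/mol in the gas phase. For acetonitrile, the conductor-like model lowers the barrier by 0.3 kcal/mol; SMD lowers it by 0.4 kcal/mol: both count as about the same as in the gas phase. For toluene, the conductor-like model lowers the barrier by 0.2 kcal/mol; SMD lowers it by 0.1 kcal/mol: both count as about the same as in the gas phase. In the conductor-like model the barrier comes out about the same in acetonitrile and in toluene: 0.1 kcal/mol apart. Charges are IAO charges. The labelled atoms are N6, N2 and N9, the three nitrogens of the chain, and C3 and C4, the two alkyne carbons; the bonds that change at them are N6-C4, N9-C3, N6-N2, C3-C4 and N2-N9. At the transition state the labelled atoms bear 0.26 e less charge, signs aside, than at the reactant end of the path. In every 100 steps computed alike whose labelled atoms bear over 0.10 e less charge, signs aside, at the transition state, acetonitrile in the conductor-like model lowers the barrier in 31, raises it in 33 and leaves it about the same in 36: this step belongs to the 36 with about the same barrier; in SMD acetonitrile leaves this step's barrier about the same.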